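The imine `[H]/[N:4]=[CH:1]\C` has a methyl group and a hydrogen on C1, and one hydrogen on N4. In the amine `C=C[CH:7]([CH:3]=C)[NH2:8]`, the saturated carbon C7 carries the amino nitrogen N8, a hydrogen and two vinyl groups, and C3 is the inner carbon of one of these vinyl groups. N8 has two hydrogens, and one of them is H8. The reaction as drawn is `[H]/[N:4]=[CH:1]\C.C=C[CH:7]([CH:3]=C)[NH2:8]>>C=[CH:3][CH:1](C)[NH2:4].[H]/[N:8]=[CH:7]/C=C`.

What has to change between the two sides? C1-C3 forms and C7-C3 breaks, so the vinyl group that holds C3 passes from C7 to C1. N4-H8 forms and H8-N8 breaks, so H8 passes from N8 to N4. C1-N4 drops to a single bond and C7-N8 rises to a double bond. The atoms C1, C3, C7, N8, H8 and N4 make up a ring of six atoms at the transition state. On the right-hand side, `C=[CH:3][CH:1](C)[NH2:4]` has the methyl group, the vinyl group and N4 on C1, and `[H]/[N:8]=[CH:7]/C=C` has the remaining vinyl group on C7, next to the new double bond to N8.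

What should all this cost? The forecaster reasoned that the step must pay for breaking the strong bond C7-C3 between a saturated and a vinyl carbon. It expected the change from amine to conjugated imine to repay only part of that cost. The vinyl group staying on C7 should help by conjugating with the developing double bond to N8. The transferred vinyl group should keep its pi bond throughout the shift.

In what sequence should the bonds move? The forecaster reasoned that a light hydrogen between two nitrogens of similar basicity should move ahead of the heavy carbon framework. It expected H8-N8 to change before C7-C3 had stretched substantially.

Where should the transition state sit, and how many stages should there be? The forecaster reasoned that a step close to thermoneutral that still pays for a strong bond should have a central transition state. It expected a single smooth stage through one saddle.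

Now the calculation takes over. For the energies that come next, barriers are counted from the complex of the two partners; unless something else is named they are given in electronic energy, in the gas phase, at B3LYP-D3(BJ)/def2-SVP. For the bonds, charges are IAO charges and bond orders are Wiberg bond orders in the IAO basis.

How are C3 and H8 shared between their old and new partners on the way up? The place to look is the pair of bonds at C3 and the pair of bonds at H8. 49% into the stretch of the path in which the bonds change, the electronic energy at B3LYP-D3(BJ)/def2-SVP in the gas phase stands at 57.0 kcal/mol above the complex of the two partners; C1-C3 is 1.97 Å long (bond order 0.44), N4-H8 is 1.51 Å long (0.25), C7-C3 is 1.99 Å long (0.56), H8-N8 is 1.10 Å long (0.66).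

Where is the top of the climb? The transition state comes at 56% of the stretch of the path in which the bonds change. The transition state carries a barrier of 58.6 kcal/mol in electronic energy above the complex of the two partners at B3LYP-D3(BJ)/def2-SVP in the gas phase, with a barrier of 68.8 kcal/mol in electronic energy above the complex of the two partners at ωB97M-V/def2-TZVP//B3LYP-D3(BJ)/def2-SVP in the gas phase beside it. The blind forecast of 44.0 kcal/mol for the barrier in electronic energy above the complex of the two partners at B3LYP-D3(BJ)/def2-SVP in the gas phase lies 14.6 kcal/mol under the calculated value. As for the place of the saddle, the blind forecast that the transition state would be central holds: judged by how far the bond changes have come, the transition state is central. The forecast that the path would run in one stage holds: the path runs in one stage.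

Do the two bonds at H8 change together or in turn? Along the path H8-N8 and N4-H8 change together. On the sequence of hydrogen and carbon: the blind forecast that H8-N8 would change before C7-C3 along the path has the numbers leaning against it: on the way up C7-C3 is already well stretched while H8-N8 is still short, which puts C7-C3 ahead, though not by enough on every measure for a firm call.

What do the pairs of bonds look like past the top? The atoms C3 and H8 come up for a second look. 74% into the stretch of the path in which the bonds change, the electronic energy at B3LYP-D3(BJ)/def2-SVP in the gas phase stands at 42.2 kcal/mol above the complex of the two partners; C1-C3 is 1.78 Å long (bond order 0.80), N4-H8 is 1.05 Å long (0.75), C7-C3 is 2.17 Å long (0.20), H8-N8 is 1.57 Å long (0.17). At 74% of that stretch the path is not yet at its end: the energy there lies 44.9 kcal/mol above the minimum at the product end of the path. The calculation finds a reaction energy in electronic energy between the minima at the two ends of the path at B3LYP-D3(BJ)/def2-SVP in the gas phase that comes to -2.7 kcal/mol.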